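In `FC(F)[CH2:6][OH:7].CC(C)/[CH:2]=[N:1]/C>>FC(F)[CH:6]=[O:7].CC(C)[CH2:2][NH:1]C`, the carbon C6 carries H6, a second hydrogen and a difluoromethyl group, and the oxygen O7 bound to it carries H7. In the other molecule, the imine carbon C2 carries an isopropyl group and one hydrogen, and N1 carries a methyl group.

What changes from one side to the other? Two bonds form, H6-C2 and H7-N1, and two break, H6-C6 and O7-H7. C6-O7 rises to a double bond, and C2-N1 drops to a single bond.

The step drawn here, read from left to right, is an uncatalysed transfer of two hydrogens from an alcohol to an imine.

Where does the geometry come from? The saddle point and the minima on both sides were optimised at B3LYP-D3(BJ)/def2-SVP in gas phase, and every other level here is a single point on those geometries. Two questions stay open. How high is the barrier at each level? And how far does each level stand from the geometry's own?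

What follows is electronic energy at B3LYP-D3(BJ)/def2-SVP in the gas phase, with each barrier counted from the separated molecules, wherever nothing else is named. On the way from the two starting molecules, the pair has to pass a 16.2 kcal/mol barrier at B3LYP-D3(BJ)/def2-SVP in the gas phase, in electronic energy, above the separated molecules. The first single point on these geometries yields a 23.1 kcal/mol barrier at B3LYP/def2-SVP//B3LYP-D3(BJ)/def2-SVP in the gas phase, in electronic energy, above the separated molecules. The second comes to a 15.5 kcal/mol barrier at PBE0-D3(BJ)/def2-SVP//B3LYP-D3(BJ)/def2-SVP in the gas phase, in electronic energy, above the separated molecules. The third brings a 27.0 kcal/mol barrier at M06-2X/6-311+G(d,p)//B3LYP-D3(BJ)/def2-SVP in the gas phase, in electronic energy, above the separated molecules.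

What do the two ends of the step look like, leaving the saddle point aside? Read from left to right, the step carries a reaction energy of 3.6 kcal/mol at B3LYP-D3(BJ)/def2-SVP in the gas phase, in electronic energy, between the separate, relaxed molecules of the two sides. The first single point gives a reaction energy of 4.1 kcal/mol at B3LYP/def2-SVP//B3LYP-D3(BJ)/def2-SVP in the gas phase, in electronic energy, between the separate, relaxed molecules of the two sides. The second gives a reaction energy of 3.8 kcal/mol at PBE0-D3(BJ)/def2-SVP//B3LYP-D3(BJ)/def2-SVP in the gas phase, in electronic energy, between the separate, relaxed molecules of the two sides. The third gives a reaction energy of 6.5 kcal/mol at M06-2X/6-311+G(d,p)//B3LYP-D3(BJ)/def2-SVP in the gas phase, in electronic energy, between the separate, relaxed molecules of the two sides.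

That leaves the distance between each barrier and the one at the geometry's own level, taken in the same sequence. At B3LYP-D3(BJ)/def2-SVP, in electronic energy, the D3(BJ) dispersion term lowers the barrier, counted from the separated molecules, by 6.9 kcal/mol. For the second single point, set against B3LYP-D3(BJ)/def2-SVP, PBE0-D3(BJ)/def2-SVP//B3LYP-D3(BJ)/def2-SVP moves the barrier, counted from the separated molecules, by 0.7 kcal/mol: the two values count as about the same; both barriers are in electronic energy in the gas phase. For the third, set against B3LYP-D3(BJ)/def2-SVP, M06-2X/6-311+G(d,p)//B3LYP-D3(BJ)/def2-SVP raises the barrier, counted from the separated molecules, by 10.8 kcal/mol; both barriers are in electronic energy in the gas phase.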